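`O=c1o[cH:4][cH:5][cH:3][c:1]1Cl.c1coc([C:8]#[CH:6])n1>>O=C1O[C@H:4]2[CH:5]=[CH:3][C@:1]1(Cl)[CH:6]=[C:8]2c1ncco1`

`O=c1o[cH:4][cH:5][cH:3][c:1]1F.c1coc([C:8]#[CH:6])n1>>O=C1O[C@@H:4]2[CH:5]=[CH:3][C@@:1]1(F)[CH:6]=[C:8]2c1ncco1`

Each of the two reactions drawn here, read from left to right, is a Diels-Alder reaction of a 2-pyrone with an alkyne.

Same in both members: the alkyne partner and the whole pyrone skeleton. The pyrone is a six-membered lactone ring with one ring oxygen and a carbonyl carbon next to it. The other four ring carbons run from that carbonyl carbon through C1, C3 and C5 to C4, and C4 is attached to the ring oxygen. The alkyne is terminal: C6 carries the hydrogen, and C8 carries an oxazole ring, joined through the oxazole carbon that lies between its oxygen and its nitrogen. Two bonds form, C1-C6 and C4-C8, and no bond breaks. C1 and C4 are the diene ends. C3-C5 rises to a double bond, C1-C3 drops to a single bond, C5-C4 drops to a single bond, and C6-C8 drops from triple to double. The one changed group is the halogen on C1: chlorine in the chloro member, fluorine in the fluoro member. It sits directly on a reacting atom, one that gains a bond. Each product is a bicycle with C1 and C4 as bridgeheads, linked by three bridges: the lactone unit, C3-C5 and C6-C8. The oxazole stays on C8, and the halogen stays on C1.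

For either member a barrier is the height above the separated molecules; each structure is the one optimised at B3LYP-D3(BJ)/def2-SVP, whatever the level of its energy; at 1.0 kcal/mol or less a gap counts as too close to call; the kind of energy and the medium stay the same throughout: electronic energy, in the gas phase.

At B3LYP/def2-SVP, the chloro member has a barrier of 22.8 kcal/mol and the fluoro member one of 21.5 kcal/mol; between the two lies a gap of 1.3 kcal/mol, the fluoro member being the lower.

The chloro member comes to a barrier of 13.4 kcal/mol at B3LYP-D3(BJ)/def2-SVP, the fluoro member to one of 12.9 kcal/mol: 0.5 kcal/mol apart, and so too close to call.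

Between B3LYP/def2-SVP and B3LYP-D3(BJ)/def2-SVP the two barriers move by -9.4 kcal/mol (the chloro member) and -8.6 kcal/mol (the fluoro member); the fluoro member's barrier less the chloro member's makes a gap of -1.3 kcal/mol before the change and of -0.5 kcal/mol after, a move of 0.8 kcal/mol.

Over 533 counted pairs, made of 315 reactions of this class, by size, the median move is 9.3 kcal/mol for a barrier and 0.9 kcal/mol for a gap, and eight gaps of ten move by 2.0 kcal/mol or less; the order that is called at B3LYP/def2-SVP, in 329 pairs, stands at B3LYP-D3(BJ)/def2-SVP in 238, is turned round in 6 and is too close to call in 85; this pair is one of those counted.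

Where a further pair of the class comes in, the gap at B3LYP-D3(BJ)/def2-SVP is usually found within 2.0 kcal/mol of the gap at B3LYP/def2-SVP; a single barrier is another matter: its median move, 9.3 kcal/mol, is at least twice the gap's, 0.9 kcal/mol; the 2.0 kcal/mol comes from the spread of the gaps' moves and holds nothing of the error of either level.

The gap of this pair moves by 0.8 kcal/mol, which lies within the 2.0 kcal/mol of eight in ten; the fluoro member has the lower barrier at B3LYP/def2-SVP; at B3LYP-D3(BJ)/def2-SVP the two are too close to call.

How often such an estimate holds was counted on some computed cases of the class; for further cases it may hold less often.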